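Read the step before anything else: `FC(F)(F)O[c:8]1nc[cH:5][n:2][n:4]1.O=[N+]([O-])c1cccc([C:7]#[CH:3])c1>>O=[N+]([O-])c1cccc(-[c:7]2[cH:5]cn[c:8](OC(F)(F)F)[cH:3]2)c1.[N:2]#[N:4]`. The first molecule is a ring of six atoms, three of them nitrogen. On C8 you find the trifluoromethoxy group, and C8 is bonded to N4. N4 is bonded to N2, and N2 to C5, which carries a hydrogen. What about the alkyne? C7 carries the nitrophenyl ring and C3 carries a hydrogen. Now count the changes you can see. Two new bonds form, C8-C3 and C5-C7, and two break, C8-N4 and N2-C5. N2 and N4 leave as `N#N`, and C7 ends up on the new ring of `O=[N+]([O-])c1cccc(-c2ccnc(OC(F)(F)F)c2)c1`.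

The step drawn here, read from left to right, is a Diels-Alder reaction of a triazine or pyridazine with an alkyne in which dinitrogen leaves in the same kinetic step. From the saddle point the path followed at this level leads down to the aromatic ring and dinitrogen and passes the bicyclic adduct's geometry without stopping at a minimum.

Two questions stay open for you. How high is the barrier of this step? And how far does that one number move when you change the kind of energy or the level of theory?

Let us fix the ground first. Unless something else is named, an energy here is an electronic energy at ωB97M-V/def2-TZVP on geometries from B3LYP-D3(BJ)/def2-SVP in the gas phase and a barrier is counted from the separated molecules. The calculation puts this step at a 24.3 kcal/mol barrier above the separated molecules, in electronic energy at ωB97M-V/def2-TZVP//B3LYP-D3(BJ)/def2-SVP in the gas phase.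

Now walk through the kinds of energy, one at a time. What does zero-point energy make of it? You get a 24.6 kcal/mol barrier above the separated molecules, in electronic energy with zero-point energy at ωB97M-V/def2-TZVP//B3LYP-D3(BJ)/def2-SVP in the gas phase. The enthalpy of activation is the enthalpy of the saddle point minus that of the separated molecules. Here the computed value is a 24.3 kcal/mol barrier above the separated molecules, in enthalpy at ωB97M-V/def2-TZVP//B3LYP-D3(BJ)/def2-SVP in the gas phase.

Now free energy, and keep your eye on the conditions each time. In its plain harmonic form it comes out as a 37.6 kcal/mol barrier above the separated molecules, in free energy (harmonic, 1 atm) at ωB97M-V/def2-TZVP//B3LYP-D3(BJ)/def2-SVP in the gas phase. Change the standard state and you have a 35.7 kcal/mol barrier above the separated molecules, in free energy (harmonic, 1 M) at ωB97M-V/def2-TZVP//B3LYP-D3(BJ)/def2-SVP in the gas phase. What about the low modes? Their treatment after Grimme takes you to a 39.1 kcal/mol barrier above the separated molecules, in free energy (low modes after Grimme, 1 atm) at ωB97M-V/def2-TZVP//B3LYP-D3(BJ)/def2-SVP in the gas phase. Go back to the other standard state with those low modes and you arrive at a 37.2 kcal/mol barrier above the separated molecules, in free energy (low modes after Grimme, 1 M) at ωB97M-V/def2-TZVP//B3LYP-D3(BJ)/def2-SVP in the gas phase.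

So much for the kind of energy. What if you keep the geometries and swap the level of theory? Set side by side, the barrier in electronic energy above the separated molecules in the gas phase, always with the saddle point and the minima on both sides as optimised at B3LYP-D3(BJ)/def2-SVP, comes to 20.9 kcal/mol at B3LYP-D3(BJ)/def2-SVP, 19.2 kcal/mol at B3LYP-D3(BJ)/6-31G(d), 22.9 kcal/mol at M06-2X/6-311+G(d,p) and 24.3 kcal/mol at ωB97M-V/def2-TZVP. Take the geometry's own level as your reference. Going from B3LYP-D3(BJ)/def2-SVP to B3LYP-D3(BJ)/6-31G(d)//B3LYP-D3(BJ)/def2-SVP, in electronic energy in the gas phase, lowers the barrier, counted from the separated molecules, by 1.7 kcal/mol. In the same way, going from B3LYP-D3(BJ)/def2-SVP to M06-2X/6-311+G(d,p)//B3LYP-D3(BJ)/def2-SVP, in electronic energy in the gas phase, raises the barrier, counted from the separated molecules, by 2.0 kcal/mol.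

Where does the step lead? The path shows a reaction energy of -91.4 kcal/mol between the minima at the two ends of the path, in electronic energy at B3LYP-D3(BJ)/def2-SVP in the gas phase. It also shows a reaction energy of -96.4 kcal/mol between the minima at the two ends of the path, in electronic energy at ωB97M-V/def2-TZVP//B3LYP-D3(BJ)/def2-SVP in the gas phase.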